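Which way round does methyl azide add to an alkene that carries an acetoxy group, and how high is the barrier each way?

Good question; let us begin with the drawings. Take the azide first: `C[N:2]=[N+:1]=[N-:4]`. The methyl group sits on N2, N1 is the central nitrogen, and N4 is the terminal nitrogen with no substituent. Now the alkene: `CC(=O)O[CH:7]=[CH2:3]`. The ester oxygen sits on C7, and C3 is a plain methylene end. Each partner has one substituted end and one bare end, and that gives two ways to join them. The same four end atoms, N2, N4, C3 and C7, take part on both paths; the pairing is what differs. The name of each path says where the substituted carbon C7 ends up.

The path named substituted carbon at terminal nitrogen is `C[N:2]=[N+:1]=[N-:4].CC(=O)O[CH:7]=[CH2:3]>>CC(=O)O[C@H:7]1[N:4]=[N:1][N:2](C)[CH2:3]1`. Here N2-C3 forms and N4-C7 forms, which gives `CC(=O)O[C@@H]1CN(C)N=N1`. In that ring the methyl-bearing nitrogen is bonded to the methylene carbon, and the acetoxy carbon is bonded to the bare nitrogen. The path named substituted carbon at substituted nitrogen is `C[N:2]=[N+:1]=[N-:4].CC(=O)O[CH:7]=[CH2:3]>>CC(=O)O[C@H:7]1[N:2](C)[N:1]=[N:4][CH2:3]1`. Here N2-C7 forms and N4-C3 forms, which gives `CC(=O)O[C@@H:7]1[CH2:3][N:4]=[N:1][N:2]1C`. In that ring the methyl and acetoxy groups stand on neighbouring atoms. Two bonds form on each path, and each product is a ring of five atoms. On both paths C3-C7 drops to a single bond, and N2-N1 drops to a single bond.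

What might one expect from the drawings alone? The forecaster reasoned that the oxygen on C7 would feed the double bond and would make C3 the nucleophilic end. The forecaster thought that N4 would be the better acceptor and that the methyl group would shield N2. The forecaster expected that the best match would pair C3 with N4 and C7 with N2. The forecaster argued that the rival pairing would be a mismatch of charge and orbital coefficient. The forecaster expected that the path named substituted carbon at substituted nitrogen would have the lower barrier. The forecaster reasoned that an ester oxygen would be a weaker donor than an alkoxy group and that the gap would be clear but not large.

The level is ωB97M-V/def2-TZVP//B3LYP-D3(BJ)/def2-SVP in the gas phase, the energies are given in electronic energy and a barrier is counted from the separated molecules, unless something else is named. As for the two barriers, the blind forecast that the substituted carbon at substituted nitrogen path would have the lower barrier holds: the barrier in electronic energy above the separated molecules at ωB97M-V/def2-TZVP//B3LYP-D3(BJ)/def2-SVP in the gas phase on the substituted carbon at terminal nitrogen path, 20.7 kcal/mol, is higher than that on the substituted carbon at substituted nitrogen path, 18.2 kcal/mol. The blind forecast of 2.5 kcal/mol for the gap by which the substituted carbon at substituted nitrogen path would lie below the other, both barriers taken in electronic energy above the separated molecules at ωB97M-V/def2-TZVP//B3LYP-D3(BJ)/def2-SVP in the gas phase, came out exactly right, which counts as a hit. The substituted carbon at substituted nitrogen path is favoured over the substituted carbon at terminal nitrogen path, of the paths computed, and the barrier in electronic energy above the separated molecules at ωB97M-V/def2-TZVP//B3LYP-D3(BJ)/def2-SVP in the gas phase of the substituted carbon at substituted nitrogen path lies 2.5 kcal/mol below that of the substituted carbon at terminal nitrogen path.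

Look next at the two products. The reaction energy in electronic energy between the separate, relaxed molecules of the two sides at ωB97M-V/def2-TZVP//B3LYP-D3(BJ)/def2-SVP in the gas phase on the substituted carbon at substituted nitrogen path, -36.1 kcal/mol, is lower than that on the substituted carbon at terminal nitrogen path, -31.4 kcal/mol.

And what do the two transition states look like? On each path the reacting atoms form a ring of five atoms. The bond orders are of Wiberg's kind, in the IAO basis, at B3LYP-D3(BJ)/def2-SVP. The transition state is early in both paths. Take the path with the substituted carbon at the terminal nitrogen: N2-C3 has made 37% of its change in bond order at the transition state of the substituted carbon at terminal nitrogen path, and N4-C7 has made 34% of its change in bond order. Put into words, N2-C3 and N4-C7 are about equally far along at the transition state of the substituted carbon at terminal nitrogen path. Now the rival path, with its own pair of new bonds: N2-C7 has made 32% of its change in bond order at the transition state of the substituted carbon at substituted nitrogen path, and N4-C3 has made 39% of its change in bond order.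

Setting the two paths side by side, the mean share of their change in bond order that the two forming bonds have made at the transition state of the substituted carbon at terminal nitrogen path, 35%, and that at the transition state of the substituted carbon at substituted nitrogen path, 36%, are about the same. For the balance between the forming bonds on each path, the synchronicity at the transition state of the substituted carbon at terminal nitrogen path, 0.96, is larger than that at the transition state of the substituted carbon at substituted nitrogen path, 0.90.

Finally, for the level used to optimise the structures, the barrier in electronic energy above the separated molecules at B3LYP-D3(BJ)/def2-SVP in the gas phase on the substituted carbon at substituted nitrogen path, 12.2 kcal/mol, is lower than that on the substituted carbon at terminal nitrogen path, 14.7 kcal/mol.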